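Start with what the forecaster could see, and what stayed hidden. It could see the two drawn structures, the list of bonds that change, and the method to be used. It saw no energy, no length and no bond order. You can stand in the same place for a moment: partner A is `[C-:8]#[O+:9]`, which bears C8 and O9, and partner B is `[H]/N=[CH:4]\[O:3]O`, which bears O3 and C4. The whole reaction is `[C-:8]#[O+:9].[H]/N=[CH:4]\[O:3]O>>[H]/N=[CH:4]\[C:8](=[O:9])[O:3]O`. Read it off the drawing. C8 ends up between C4 and O3. The bonds C8-C4 and C8-O3 form, and C4-O3 breaks. Three of the labelled atoms, C8, C4 and O3, make a ring at the transition state, and O9 stands outside it.

How did the forecaster reason toward a barrier? The forecaster pictured the carbon of partner A acting like a carbene that slips into a single bond. It reasoned that this carbon would be a reluctant partner on both counts, as a giver and as a taker of electrons. The forecaster thought that the nitrogen next to C4 should ease the cleavage, and that the neighbouring oxygen should help O3 to leave. It still expected the carbon-oxygen bond to be paid for before the new bonds to C8 would return much. A high barrier was therefore expected.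

And the geometry? The forecaster expected the breaking bond to be stretched well past its normal length. It expected the new bond from C8 to O3 to be long still. The forecaster judged that bond making and bond breaking would be comparably advanced, so the transition state should be central.

Now to the optimised saddle point, with a single imaginary frequency of 609i cm-1. Where does the new bond to oxygen stand? The structure has a C8-O3 distance of 1.94 Å at the transition state, against a C8-O3 distance of 1.35 Å at the product end of the path. The blind forecast of 1.98 Å for C8-O3 at the transition state came out 0.04 Å too long, which counts as a hit. Turn next to the bond that is given up. It starts with a C4-O3 distance of 1.37 Å at the reactant end of the path and reaches a C4-O3 distance of 1.82 Å at the transition state. On this length, the forecast of 1.88 Å for C4-O3 came out 0.06 Å too long, which counts as a hit.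

How far have the bonds come? A word on the measures: the charges are IAO charges and the bond orders are of Wiberg's kind, in the IAO basis, at B3LYP-D3(BJ)/def2-SVP. By these measures C8-C4 stands at 76% of its change in bond order at the transition state, C8-O3 stands at 36% of its change in bond order and C4-O3 stands at 62% of its change in bond order. You can also note that on average the three forming and breaking bonds stand at 58% of their change in bond order. As to where the saddle point lies along the way, the blind forecast that the transition state would be central holds: the transition state is central.

That leaves the energy, and a convention comes with it: what follows is electronic energy at ωB97M-V/def2-TZVP on geometries from B3LYP-D3(BJ)/def2-SVP in the gas phase wherever nothing else is named, with each barrier counted from the complex of the two partners. What does partner B pay to take its shape? The analysis assigns 42.6 kcal/mol of electronic energy to distort partner B into its transition-state shape at B3LYP-D3(BJ)/def2-SVP in the gas phase. From the separated molecules the calculation has a 54.0 kcal/mol barrier in electronic energy above the separated molecules at B3LYP-D3(BJ)/def2-SVP in the gas phase. How high is the climb from the complex? The calculation finds a 65.7 kcal/mol barrier in electronic energy above the complex of the two partners at ωB97M-V/def2-TZVP//B3LYP-D3(BJ)/def2-SVP in the gas phase. The blind forecast of 44.0 kcal/mol for the barrier in electronic energy above the complex of the two partners at ωB97M-V/def2-TZVP//B3LYP-D3(BJ)/def2-SVP in the gas phase came out 21.7 kcal/mol too low.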